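We start with the bonds in `[CH:1]#[N+:4][S-:8].C/[N:3]=[CH:6]/CC(F)(F)F>>C[N:3]1[S:8][N:4]=[CH:1][C@H:6]1CC(F)(F)F`: C1-C6 and S8-N3 have to be made, and no bond is drawn as breaking outright. Two further bonds change their drawn order. C1-N4 is a triple bond on the left and a double bond on the right, and C6-N3 drops to a single bond.

Let us read the two partners one at a time. On one side stands `[CH:1]#[N+:4][S-:8]`, a chain of three heavy atoms: C1 carries one hydrogen, N4 stands in the middle with a formal plus charge, and S8 stands at the other end with a formal minus charge. On the other side stands `C/[N:3]=[CH:6]/CC(F)(F)F`: N3 carries a methyl group and is double-bonded to C6, and C6 carries one hydrogen and a methylene that leads on to the trifluoromethyl group. The two ends of the chain, C1 and S8, are joined to the two ends of that double bond, C6 and N3. So carbon goes to carbon and sulfur goes to nitrogen.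

The drawn product, `C[N:3]1[S:8][N:4]=[CH:1][C@H:6]1CC(F)(F)F`, holds a five-membered ring. Going round it, we meet N3, S8, N4, C1 and C6, and then N3 again. In this drawing C6 is a stereocentre, and neither N4 nor S8 carries a formal charge. As drawn, from left to right, this step is a 1,3-dipolar cycloaddition of a nitrile sulfide to an imine. This way round is computed here as a rival to the other one; whether partners of these two kinds take it in an experiment is not said here.

The drawings give us the two ends and leave the path between them open. We want to know where the barrier stands along that path, how high it is, and how far the two new bonds have changed there. Let us fix our terms: energies are given in electronic energy at B3LYP-D3(BJ)/def2-SVP in the gas phase, unless something else is named, and a barrier is counted from the complex of the two partners. Likewise, bond orders are Wiberg bond orders in the IAO basis and charges are IAO charges.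

We watch two pairs of atoms along the path, C1 with C6 and S8 with N3. At 2% of the stretch of the path in which the bonds change the electronic energy at B3LYP-D3(BJ)/def2-SVP in the gas phase is 8.3 kcal/mol above the complex of the two partners, with C1-C6 at 2.64 Å (bond order 0.05), S8-N3 at 2.84 Å (0.06).

Where does the transition state lie? The transition state lies at 39% of the stretch of the path in which the bonds change.

How high is it? The calculation gives a barrier of 16.3 kcal/mol in electronic energy above the complex of the two partners at B3LYP-D3(BJ)/def2-SVP in the gas phase. Beside it stands a barrier of 20.6 kcal/mol in electronic energy above the complex of the two partners at ωB97M-V/def2-TZVP//B3LYP-D3(BJ)/def2-SVP in the gas phase.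

How far have the two forming bonds come by then? The two forming bonds have made 34% of their change in bond order at the transition state, on average: by that measure (under 40% early, over 60% late) it is early; where it lies on the way, in per cent of the stretch, is another measure.

The path has a single stage.

We come back to the same two pairs, C1 with C6 and S8 with N3. At 98% of the stretch of the path in which the bonds change the electronic energy at B3LYP-D3(BJ)/def2-SVP in the gas phase is 16.0 kcal/mol below the complex of the two partners, with C1-C6 at 1.54 Å (bond order 0.96), S8-N3 at 2.01 Å (0.84).

The point at 98% of that stretch is not the path's end: its energy stands 8.3 kcal/mol above the minimum at the product end of the path. The step as a whole carries a -24.3 kcal/mol reaction energy in electronic energy between the minima at the two ends of the path at B3LYP-D3(BJ)/def2-SVP in the gas phase. B3LYP-D3(BJ)/def2-SVP puts this step's reaction energy too high: on the same geometries ωB97M-V/def2-TZVP gives -33.9 kcal/mol.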